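`C[N:2]([CH2:9][CH:4]=[CH2:5])[C:8](c1cccnc1)=[CH2:3]`

Let us draw the ring of atoms in which the bonds change. Going round, we have N2, C9, C4, C5, C3, C8 and back to N2: six atoms. In the reactant `C[N:2]([CH2:9][CH:4]=[CH2:5])[C:8](c1cccnc1)=[CH2:3]` this ring is open between C3 and C5. N2 carries a methyl group, the allyl arm that begins at C9, and the vinyl carbon C8, which also holds the pyridyl ring and the methylene end C3. In the product `C/[N:2]=[C:8](/c1cccnc1)[CH2:3][CH2:5][CH:4]=[CH2:9]` the ring is open on the other side, between N2 and C9.

So we can read the bookkeeping straight off the drawings. C3-C5 forms. N2-C9 breaks. C8-N2 rises to a double bond, and so does C9-C4. C3-C8 drops to a single bond, and so does C4-C5. One bond made, one bond lost, four bonds that shift their order around the ring. At the saddle point the six reacting atoms take a boat shape.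

What do we want to know? How high is the barrier? Where on the way does the transition state lie? And do the carbon-carbon bond and the carbon-nitrogen bond change at one time, or one after the other?

We need two conventions on the board. On the energies, barriers are counted from the minimum at the reactant end of the path; unless something else is named they are given in electronic energy, in the gas phase, at B3LYP-D3(BJ)/def2-SVP. On the bonds, by bond order is meant the Wiberg bond order in the IAO basis, by charge the IAO charge.

Now we walk from the reactant end. We keep our eyes on the two ends of the ring, the gap between C3 and C5 and the link between N2 and C9. In the calculation, 25% into the stretch of the path in which the bonds change, the electronic energy at B3LYP-D3(BJ)/def2-SVP in the gas phase stands at 32.5 kcal/mol above the minimum at the reactant end of the path; C3-C5 is 2.59 Å long (bond order 0.10), N2-C9 is 1.86 Å long (0.71).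

Next we look for the top. Along this walk, the transition state comes at 48% of the stretch of the path in which the bonds change. The height of that top comes out as a 39.4 kcal/mol barrier in electronic energy above the minimum at the reactant end of the path at B3LYP-D3(BJ)/def2-SVP in the gas phase. A single-point energy on the same geometries gives a 45.0 kcal/mol barrier in electronic energy above the minimum at the reactant end of the path at ωB97M-V/def2-TZVP//B3LYP-D3(BJ)/def2-SVP in the gas phase.

Then we go over to the product side and ask the same thing of the same two pairs of atoms: how long is each distance now, and what bond order goes with it? On that side, 75% into the stretch of the path in which the bonds change, the electronic energy at B3LYP-D3(BJ)/def2-SVP in the gas phase stands at 29.4 kcal/mol above the minimum at the reactant end of the path; C3-C5 is 2.02 Å long (bond order 0.71), N2-C9 is 2.41 Å long (0.11).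

That leaves the question of sequence. For it we want the place where each of the two bonds passes its midpoint of change. The computed bond orders say that N2-C9 is half changed at 41% of the stretch of the path in which the bonds change, while C3-C5 is half changed at 59% of that stretch. As for the sequence itself, along the path N2-C9 changes before C3-C5.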